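`C[Se@@:1](=[O:9])[C:4]1([CH3:2])CCCC1`

In the reactant, Se1 carries a methyl group, the doubly bonded oxygen O9 and C4, a carbon of a cyclopentane ring. C4 also bears the methyl carbon C2, and H2 is one of the hydrogens on C2. The reaction as drawn is `C[Se@@:1](=[O:9])[C:4]1([CH3:2])CCCC1>>C[Se:1][OH:9].C1CC[C:4](=[CH2:2])C1`. As drawn, from left to right, this step is a selenoxide syn elimination. The left side is the single molecule `C[Se@@:1](=[O:9])[C:4]1([CH3:2])CCCC1`, and the right side holds two molecules. One is `C[Se:1][OH:9]`, in which Se1 carries the methyl group and a hydroxyl group made up of O9 and the former H2. The other is the hydrocarbon `[CH2:2]=[C:4]1CCCC1`, methylenecyclopentane, which contains no selenium and has C2 as a methylene end. H2-O9 is the new bond on the product side, as H2 passes from C2 to O9. H2-C2 and C4-Se1 are gone. C2-C4 rises to a double bond. The selenium-oxygen bond is drawn single on the product side. The energies are electronic, in the gas phase; a reaction energy is the difference between the separate, relaxed molecules of the two sides; both levels are run on one set of geometries, from B3LYP-D3(BJ)/def2-SVP. From B3LYP/def2-SVP to B3LYP-D3(BJ)/def2-SVP this step's reaction energy goes from -5.7 kcal/mol to 3.4 kcal/mol, a shift of +9.1 kcal/mol; the reaction energy's sign turns between the two levels. For this class (99 counted steps), shifts run from +6.4 kcal/mol to +11.7 kcal/mol in eight cases of ten, with a median of +8.2 kcal/mol; this step is among those counted and lies inside that span. On a further step of the class, the estimate of the reaction energy at B3LYP-D3(BJ)/def2-SVP is the value at B3LYP/def2-SVP plus 8.2 kcal/mol, with a margin of 3.5 kcal/mol (how far the span above reaches from its median); what the margin covers is the shift's spread among the counted steps, not the error of either level. This step by the rule: -5.7 kcal/mol plus 8.2 kcal/mol comes to 2.5 kcal/mol; the calculation at B3LYP-D3(BJ)/def2-SVP has 3.4 kcal/mol, 0.9 kcal/mol away, inside the margin.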